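The bonds to be made and broken can be read from the labelled reaction `COC(=O)[c:6]1c(=O)o[cH:5][cH:8][cH:9]1.c1csc([CH:4]=[CH2:2])c1>>COC(=O)[C@:6]12C(=O)O[C@H:5]([CH:8]=[CH:9]1)[CH2:2][C@@H:4]2c1cccs1`: C6-C4 and C5-C2 form, no bond is drawn as breaking outright, and the remaining changes are shifts of bond order inside the two molecules. As drawn, from left to right, this step is a Diels-Alder reaction of a 2-pyrone with an alkene. The left-hand molecule, `COC(=O)[c:6]1c(=O)o[cH:5][cH:8][cH:9]1`, is a six-membered unsaturated lactone carrying a methyl ester group. Its ring runs from C6 to the lactone carbonyl carbon, the ring oxygen, C5, C8 and C9, and back to C6. As drawn, it holds a diene of four carbons: C6 is double-bonded to C9, C8 is double-bonded to C5, and a single bond joins C9 and C8. The termini of that diene are C6 and C5, the two ring atoms that take up new bonds. C6 is the substituted terminus: it bears the methyl ester group and is also bonded directly to the lactone carbonyl carbon, which places two carbonyl groups on this one atom. C5 carries one hydrogen and is bonded to the ring oxygen. C9 and C8 each carry one hydrogen.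

The right-hand molecule, `c1csc([CH:4]=[CH2:2])c1`, is a thiophene with a vinyl group on the ring carbon next to sulfur. C4 and C2 are the two carbons of its double bond: C4 carries one hydrogen and the thienyl ring, and C2 is an unsubstituted methylene end.

In the step, C4 binds to C6 and C2 binds to C5. C4-C2 drops to a single bond, C6-C9 drops to a single bond, C8-C5 drops to a single bond, and C9-C8 rises to a double bond. The product, `COC(=O)[C@:6]12C(=O)O[C@H:5]([CH:8]=[CH:9]1)[CH2:2][C@@H:4]2c1cccs1`, is a bridged bicyclic lactone. C6 and C5 are its bridgeheads, joined by three bridges of two atoms each: the carbonyl carbon with the ring oxygen, the alkene carbons C9 and C8, and the saturated carbons C4 and C2. The carbon ring through C6, C9, C8, C5, C2 and C4 is six-membered and holds one double bond. C6 is now quaternary, with the ester group, the lactone carbonyl carbon, C9 and C4 as its neighbours. C5 carries hydrogen, the ring oxygen, C8 and C2. The thienyl group stays on C4, which stands next to C6, and C2 is a methylene group between C4 and C5. The product is drawn with a defined configuration at C6, C5 and C4.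

A bond's progress is the share made of its change in Wiberg bond order from end to end of the path; the energies, electronic, in the gas phase, at B3LYP-D3(BJ)/def2-SVP, count from the complex of the two partners. 19.0 kcal/mol up to the saddle point, -13.3 kcal/mol from end to end of the path. The saddle point in numbers: C6-C4 2.65 Å (bond order 0.17) and C5-C2 1.97 Å (bond order 0.51). On the mean the two forming bonds have come 36% of their way at the saddle point; the 181 steps of its class computed alike show a median of 40%, eight of ten between 37% and 43%: this step lies at the lower edge of that span, within a point of its end. These steps split at their median reaction energy, -14.4 kcal/mol: the more downhill half has its saddle points at a median of 40%, the other half at 41%: within a point of each other: in this class the two halves do not part; this step is of the less downhill half. Beside two other classes computed alike, from the most downhill on, each with its median reaction energy and the median of how far the bonds have come at its saddle points: a 1,3-dipolar cycloaddition of a nitrile ylide to a nitrile, 37 steps: -58.2 kcal/mol, 23%; this step's class, 181 steps: -14.4 kcal/mol, 40%; a [1,5]-sigmatropic shift of a silyl group around a cyclopentadiene ring, 218 steps: +1.8 kcal/mol, 51%. On a next step of this step's class allow for 3 points to either side of the class's median: eight of ten or more of its steps lie within that. On the same geometries the more reliable ωB97M-V/def2-TZVP gives this step a barrier of 23.1 kcal/mol and a reaction energy of -22.1 kcal/mol. At ωB97M-V/def2-TZVP the median reaction energy for this step's class would be about -21 kcal/mol in place of -14.4 kcal/mol.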